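`[CH2:3]=[N+:2]=[N-:5].CC(=O)[C:8](C)=[CH2:4]`

The group that varies sits directly on C8, the alkene carbon that also bears a methyl group, while the other alkene carbon, C4, is a bare methylene end. Diazomethane, `[CH2:3]=[N+:2]=[N-:5]`, supplies C3, N2 and N5 to every member. For the acetyl member the whole step is `[CH2:3]=[N+:2]=[N-:5].CC(=O)[C:8](C)=[CH2:4]>>CC(=O)[C@:8]1(C)[N:5]=[N:2][CH2:3][CH2:4]1`. Two bonds form, C3-C4 and N5-C8, and the reacting atoms make a ring of five atoms at the transition state. C3-N2 drops to a single bond and C4-C8 drops to a single bond. What differs is the atom through which the group joins C8, the carbon that receives N5. The acetyl and dimethylcarbamoyl groups join through a carbonyl carbon, which bears a methyl group in `C=C(C)C(C)=O` and a dimethylamino nitrogen in `C=C(C)C(=O)N(C)C`. The nitro group of `C=C(C)[N+](=O)[O-]` joins through a nitrogen with a formal positive charge and two oxygens, and the trimethylsilyl group of `C=C(C)[Si](C)(C)C` joins through silicon. At the transition state the acetyl and dimethylcarbamoyl members are s-cis.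

From these structures one would expect the barriers to differ with the pull of the group on the double bond. The forecaster reasoned that diazomethane would attack as a nucleophilic dipole and that the barrier would depend mainly on how low the empty orbital of the alkene lay. Groups conjugated with the double bond should lower that orbital by withdrawing electrons. The forecaster judged that the nitro group would be the strongest acceptor of the set and would give the lowest barrier. The forecaster expected that the acetyl group would come second as a good conjugating acceptor. The forecaster thought that the nitrogen lone pair of the dimethylcarbamoyl group would blunt the pull of its carbonyl and would put that member third. The trimethylsilyl group should offer no significant withdrawal and should give the highest barrier.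

For all energies that follow, barriers are counted from the separated molecules; unless something else is named they are given in electronic energy, in the gas phase, at ωB97M-V/def2-TZVP//B3LYP-D3(BJ)/def2-SVP. The blind forecast that the barriers would rise in the order the nitro member, the acetyl member, the dimethylcarbamoyl member and the trimethylsilyl member holds: in rising order of the barrier in electronic energy above the separated molecules at ωB97M-V/def2-TZVP//B3LYP-D3(BJ)/def2-SVP in the gas phase: the nitro member, 9.4 kcal/mol; the acetyl member, 11.1 kcal/mol; the dimethylcarbamoyl member, 13.6 kcal/mol; the trimethylsilyl member, 14.7 kcal/mol. Across the four members the calculation finds a range of 5.3 kcal/mol between the lowest and the highest value of the barrier in electronic energy above the separated molecules at ωB97M-V/def2-TZVP//B3LYP-D3(BJ)/def2-SVP in the gas phase in the series.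

Does the reaction energy change from member to member along with the barrier? For the four ring closures, in rising order of the reaction energy in electronic energy between the separate, relaxed molecules of the two sides at ωB97M-V/def2-TZVP//B3LYP-D3(BJ)/def2-SVP in the gas phase: the trimethylsilyl member, -40.0 kcal/mol, and the dimethylcarbamoyl member, -39.2 kcal/mol, and the nitro member, -39.2 kcal/mol, about the same; the acetyl member, -37.9 kcal/mol.

How far apart do C3 and C4 stand at the saddle point? In rising order of the length of C3-C4 at the transition state: the dimethylcarbamoyl member, 2.13 Å, and the nitro member, 2.15 Å, and the acetyl member, 2.16 Å, about the same; the trimethylsilyl member, 2.21 Å.

Distances give one view of the new bonds, and bond orders give another. For the progress of each bond, the bond orders are of Wiberg's kind, in the IAO basis, at B3LYP-D3(BJ)/def2-SVP. In the nitro member, C3-C4 stands at 39% of its change in bond order at the transition state of the nitro member, and N5-C8 stands at 20% of its change in bond order. At the transition state of the nitro member, N5-C8 is less advanced than C3-C4. With silicon on C8, C3-C4 stands at 37% of its change in bond order at the transition state of the trimethylsilyl member, and N5-C8 stands at 26% of its change in bond order. The two groups joined through a carbonyl carbon come next: on average the two forming bonds stand at 29% of their change in bond order at the transition state of the acetyl member, and on average the two forming bonds stand at 32% of their change in bond order at the transition state of the dimethylcarbamoyl member.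

How evenly do the two new bonds develop across the series? In rising order of the synchronicity at the transition state: the nitro member, 0.67, and the acetyl member, 0.68, and the dimethylcarbamoyl member, 0.72, about the same; the trimethylsilyl member, 0.83. As for the position of the saddle point along the path, the transition state is early in all four members.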